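The starting point is `[H]/N=[CH:1]/[N:5](C)[C:4](O)=[O:7]` for the hydroxy member and `[H]/N=[CH:1]/[N:5](C)[CH:4]=[O:7]` for the hydrogen member. In both, N5 carries a methyl group and joins two carbons: C1, which bears an imine nitrogen, and C4, which bears the carbonyl oxygen O7. The one group that varies stands on C4.

What has to happen? The whole step for the hydroxy member is `[H]/N=[CH:1]/[N:5](C)[C:4](O)=[O:7]>>[H]/N=[CH:1]/[O:7]/[C:4](O)=[N:5]/C`. C1 moves from nitrogen to oxygen: C1-O7 forms and N5-C1 breaks. As drawn, N5-C4 rises to a double bond and C4-O7 drops to a single bond. The reacting atoms close a ring of four atoms at the transition state.

Where does the varied group sit relative to all this? C4 takes part in neither the forming bond nor the breaking bond. It is the middle atom of the bridge from N5 to O7, bonded to both atoms between which C1 travels.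

What would one expect from the structures alone? The forecaster reasoned that the bridge would have to release density at N5 and supply it at O7 in the transition state. It reasoned that C4 would thereby be depleted, and that a lone pair of the hydroxy oxygen should relieve this where hydrogen could offer nothing. The forecaster thought that the hydroxy group would also stabilise the reactant, and it judged that the effect at the saddle point would outweigh this. The forecaster therefore expected the hydroxy member to have the lower barrier.

For the energies, barriers are counted from the minimum at the reactant end of the path; unless something else is named they are given in electronic energy, in the gas phase, at ωB97M-V/def2-TZVP//B3LYP-D3(BJ)/def2-SVP. On the order of the two barriers, the blind forecast that the hydroxy member would have the lower barrier does not hold: the barrier in electronic energy above the minimum at the reactant end of the path at ωB97M-V/def2-TZVP//B3LYP-D3(BJ)/def2-SVP in the gas phase for the hydroxy member, 61.2 kcal/mol, is higher than that for the hydrogen member, 59.9 kcal/mol. The blind forecast of 3.0 kcal/mol for the gap by which the hydroxy member would lie below the other, both barriers taken in electronic energy above the minimum at the reactant end of the path at ωB97M-V/def2-TZVP//B3LYP-D3(BJ)/def2-SVP in the gas phase, came out 4.3 kcal/mol too large.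

How does the change on C4 appear from one member to the other? In the calculation, the barrier in electronic energy above the minimum at the reactant end of the path at ωB97M-V/def2-TZVP//B3LYP-D3(BJ)/def2-SVP in the gas phase of the hydroxy member lies 1.3 kcal/mol above that of the hydrogen member.

How far have the bonds come at the saddle point? Here bond orders are Wiberg bond orders in the IAO basis, at B3LYP-D3(BJ)/def2-SVP. For the position along the path, the transition state is central in both members. Across C1-O7 and N5-C1, the two members are about the same in the mean share of their change in bond order that the two forming and breaking bonds have made, the share of its change in bond order that C1-O7 has made, the share of its change in bond order that N5-C1 has made and the synchronicity, all at the transition state.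

Where does the step end? At the product side, the reaction energy in electronic energy between the minima at the two ends of the path at ωB97M-V/def2-TZVP//B3LYP-D3(BJ)/def2-SVP in the gas phase for the hydrogen member, 21.7 kcal/mol, is lower than that for the hydroxy member, 25.6 kcal/mol.

What does the level of the geometries give? The optimised structures yield a 62.9 kcal/mol barrier in electronic energy above the minimum at the reactant end of the path at B3LYP-D3(BJ)/def2-SVP in the gas phase for the hydroxy member. The other structure comes to a 61.5 kcal/mol barrier in electronic energy above the minimum at the reactant end of the path at B3LYP-D3(BJ)/def2-SVP in the gas phase for the hydrogen member.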